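The ring of reacting atoms at the saddle point of `COC(=O)[C:3]1=[CH:8]C[CH:2]=[CH:5]1.c1coc([CH:4]=[O:1])n1>>COC(=O)[C:3]1=[CH:5][C@@H:2]2C[C@H:8]1[O:1][C@@H:4]2c1ncco1` has six members: C2, C5, C3, C8, O1 and C4. The step drawn here, read from left to right, is a hetero-Diels-Alder reaction of a diene with a heterodienophile. The five-membered carbon ring of `COC(=O)[C:3]1=[CH:8]C[CH:2]=[CH:5]1` holds the double bonds C3-C8 and C2-C5, joined through the single bond C5-C3; the ester group stands on C3, and a methylene group links C8 to C2. In `[O:1]=[CH:4]c1ncco1`, C4 carries the oxazole ring and a double bond to O1. Two bonds form, C2-C4 and C8-O1. C4-O1 drops to a single bond, as do C3-C8 and C2-C5, and C5-C3 rises to a double bond. In `COC(=O)[C:3]1=[CH:5][C@@H:2]2C[C@H:8]1[O:1][C@@H:4]2c1ncco1`, O1 and C4 form a bridge between C8 and C2, and the ester group stays on C3, now a member of the double bond to C5.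

The saddle point and the minima on both sides were optimised at B3LYP-D3(BJ)/def2-SVP; each other level in this discussion is a single point on those structures. How far does the barrier of this one step differ when the energy is taken at another level? What happens to the reaction energy? The structures alone leave both questions open. For the discussion below, what follows is electronic energy at B3LYP-D3(BJ)/def2-SVP in the gas phase, with each barrier counted from the separated molecules, wherever nothing else is named.

Two of the three single points use a different basis set from the optimisation, and the first of them is taken up here. In the calculation, going from B3LYP-D3(BJ)/def2-SVP to B3LYP/6-31G(d)//B3LYP-D3(BJ)/def2-SVP, in electronic energy in the gas phase, raises the barrier, counted from the separated molecules, by 7.9 kcal/mol (this shift includes the effect of dropping the dispersion correction). The second of them is the next question, and for it going from B3LYP-D3(BJ)/def2-SVP to B3LYP-D3(BJ)/6-31G(d)//B3LYP-D3(BJ)/def2-SVP, in electronic energy in the gas phase, moves the barrier, counted from the separated molecules, by 0.7 kcal/mol: the two values count as about the same. The third single point keeps the basis set of the optimisation and changes the name of the functional: going from B3LYP-D3(BJ)/def2-SVP to PBE0-D3(BJ)/def2-SVP//B3LYP-D3(BJ)/def2-SVP, in electronic energy in the gas phase, lowers the barrier, counted from the separated molecules, by 3.3 kcal/mol.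

What do these shifts leave as barriers? The optimisation level itself comes first, with a barrier that comes to 13.1 kcal/mol above the separated molecules, in electronic energy at B3LYP-D3(BJ)/def2-SVP in the gas phase. The first single point yields a barrier that comes to 21.0 kcal/mol above the separated molecules, in electronic energy at B3LYP/6-31G(d)//B3LYP-D3(BJ)/def2-SVP in the gas phase. For the second single point the calculation arrives at a barrier that comes to 12.4 kcal/mol above the separated molecules, in electronic energy at B3LYP-D3(BJ)/6-31G(d)//B3LYP-D3(BJ)/def2-SVP in the gas phase. The third closes the series with a barrier that comes to 9.8 kcal/mol above the separated molecules, in electronic energy at PBE0-D3(BJ)/def2-SVP//B3LYP-D3(BJ)/def2-SVP in the gas phase.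

Now the two ends of the step. At the optimisation level the calculation shows a reaction energy of -9.5 kcal/mol between the separate, relaxed molecules of the two sides, in electronic energy at B3LYP-D3(BJ)/def2-SVP in the gas phase. The first single point yields a reaction energy of -2.7 kcal/mol between the separate, relaxed molecules of the two sides, in electronic energy at B3LYP/6-31G(d)//B3LYP-D3(BJ)/def2-SVP in the gas phase. The second single point has a reaction energy of -10.2 kcal/mol between the separate, relaxed molecules of the two sides, in electronic energy at B3LYP-D3(BJ)/6-31G(d)//B3LYP-D3(BJ)/def2-SVP in the gas phase. The third closes the series with a reaction energy of -18.2 kcal/mol between the separate, relaxed molecules of the two sides, in electronic energy at PBE0-D3(BJ)/def2-SVP//B3LYP-D3(BJ)/def2-SVP in the gas phase.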